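Let us begin where the forecaster began, with only the drawn structures on the board. The forecaster pictured an alkyl shift joined to a proton transfer. It reasoned that the carbon bearing two hydroxyl groups would push electrons out while the hydroxyl hydrogen moved toward the ester carbonyl oxygen. The forecaster thought that the migrating methylene carbon would bridge its old and its new partner, with the proton in flight across the loop. It reasoned that moving a saturated carbon should be costly, and that the small oxygen ring in the product should make the step climb in energy. The forecaster argued that the two hydroxyl groups and the carbonyl acceptor should ease the cost somewhat, but that the barrier should stay high. The forecaster concluded that the transition state should be late, with the old carbon-carbon bond expected to be stretched and the proton expected to sit closer to its new oxygen than to its old one.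

Now we draw what the structures themselves tell us. The reactant `CC1(O)[C:4](=[O:2])O[CH2:5][C:7]1(O)[OH:1]` is a five-membered lactone. In it C7 carries two hydroxyl groups, one of them O1 with H1, and C7 is bonded to the methylene carbon C5. C4 is the ester carbon with its carbonyl oxygen O2. The product is `CC(O)([C:4]1([OH:2])O[CH2:5]1)[C:7](O)=[O:1]`, where C4, C5 and the former ring oxygen make a three-membered ring and C7 sits in a carboxylic acid group. Reading across, C5-C4 forms and O2-H1 forms, while C7-C5 breaks and O1-H1 breaks. At the saddle point the reacting atoms form a ring of six atoms.

We take the geometry next, starting with the carbon that migrates. The optimised structures show C7-C5 at 1.53 Å at the reactant end of the path and C7-C5 at 2.34 Å at the transition state. On that distance, the forecast of 2.05 Å for C7-C5 was 0.29 Å too short. The partner that C5 is reaching for gives C5-C4 at 1.76 Å.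

Then the proton. On the side it leaves we find O1-H1 at 1.07 Å, and on the side it approaches O2-H1 at 1.47 Å. The forecast of 1.15 Å for O2-H1 was 0.32 Å too short.

How far has each bond come? A word on the bookkeeping: the charges are IAO charges and the bond orders are of Wiberg's kind, in the IAO basis, at B3LYP-D3(BJ)/def2-SVP. For the carbon skeleton, C7-C5 has made 70% of its change in bond order at the transition state, and C5-C4 has made 48% of its change in bond order. For the hydrogen, O1-H1 has made 31% of its change in bond order, and O2-H1 has made 30% of its change in bond order. Over the set, the four forming and breaking bonds have made 45% of their change in bond order on average. As to where the saddle point lies on the path, the blind forecast that the transition state would be late does not hold: the saddle point is central.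

That leaves the height of the climb. The convention for the energies: what follows is electronic energy at ωB97M-V/def2-TZVP on geometries from B3LYP-D3(BJ)/def2-SVP in the gas phase wherever nothing else is named, with each barrier counted from the minimum at the reactant end of the path. The two minima are separated by an 18.5 kcal/mol reaction energy in electronic energy between the minima at the two ends of the path at ωB97M-V/def2-TZVP//B3LYP-D3(BJ)/def2-SVP in the gas phase. For the climb itself the calculation finds a 76.0 kcal/mol barrier in electronic energy above the minimum at the reactant end of the path at ωB97M-V/def2-TZVP//B3LYP-D3(BJ)/def2-SVP in the gas phase. Against this number, the blind forecast of 48.0 kcal/mol for the barrier in electronic energy above the minimum at the reactant end of the path at ωB97M-V/def2-TZVP//B3LYP-D3(BJ)/def2-SVP in the gas phase was 28.0 kcal/mol too low.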